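`O=[C:5]=[C:2](Cl)Cl.CC[C:9]#[CH:8]`

Two bonds have to be made, C2-C8 and C5-C9, in `O=[C:5]=[C:2](Cl)Cl.CC[C:9]#[CH:8]>>CC[C:9]1=[CH:8][C:2](Cl)(Cl)[C:5]1=O`. Which bonds give way? None breaks outright in the drawing: C2-C5, drawn double on the left, drops to a single bond, and C9-C8 is drawn triple on the left and double on the right. The atoms C2, C5, C9 and C8 then make up the four-membered ring of the product, with the two chlorines on C2, the ring carbonyl at C5 and the ethyl group on C9. The step drawn here, read from left to right, is a [2+2] cycloaddition of a ketene with an alkyne to a cyclobutenone.

What has to be known about this step? Two numbers at the least: the height of the saddle point and the energy between the two sides. A careful reader then asks a further question: what happens to each number when the level of theory is changed and the structures are left alone?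

The saddle point and the minima on both sides were optimised at B3LYP-D3(BJ)/def2-SVP, and every other level named from now on is a single point on those geometries. Unless something else is named, barriers are counted from the separated molecules and given in electronic energy, in the gas phase, at B3LYP-D3(BJ)/def2-SVP.

How high is the saddle point, then? The calculation finds a barrier of 11.7 kcal/mol at B3LYP-D3(BJ)/def2-SVP in the gas phase, in electronic energy, above the separated molecules. And what separates the two ends of the path? The step carries a -57.6 kcal/mol reaction energy at B3LYP-D3(BJ)/def2-SVP in the gas phase, in electronic energy, between the separate, relaxed molecules of the two sides.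

A barrier is always a barrier at some level, and that pair of numbers belongs to one level alone. What does B3LYP/6-31G(d) make of the same structures? Here the step shows a barrier of 17.1 kcal/mol at B3LYP/6-31G(d)//B3LYP-D3(BJ)/def2-SVP in the gas phase, in electronic energy, above the separated molecules. Its two ends stand apart by a -55.1 kcal/mol reaction energy at B3LYP/6-31G(d)//B3LYP-D3(BJ)/def2-SVP in the gas phase, in electronic energy, between the separate, relaxed molecules of the two sides. How large is the shift against the geometry's own level? In electronic energy in the gas phase, the change from B3LYP-D3(BJ)/def2-SVP to B3LYP/6-31G(d)//B3LYP-D3(BJ)/def2-SVP raises the barrier, counted from the separated molecules, by 5.4 kcal/mol.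

The next level to question is B3LYP-D3(BJ)/def2-TZVP. What stands there for the saddle point? The answer is a barrier of 15.0 kcal/mol at B3LYP-D3(BJ)/def2-TZVP//B3LYP-D3(BJ)/def2-SVP in the gas phase, in electronic energy, above the separated molecules. The two ends stand apart by a -51.1 kcal/mol reaction energy at B3LYP-D3(BJ)/def2-TZVP//B3LYP-D3(BJ)/def2-SVP in the gas phase, in electronic energy, between the separate, relaxed molecules of the two sides. And the shift? In electronic energy in the gas phase, the change from B3LYP-D3(BJ)/def2-SVP to B3LYP-D3(BJ)/def2-TZVP//B3LYP-D3(BJ)/def2-SVP raises the barrier, counted from the separated molecules, by 3.3 kcal/mol.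

Now a different name altogether, M06-2X/6-31G(d): what does it say of this saddle point? It gives a barrier of 15.4 kcal/mol at M06-2X/6-31G(d)//B3LYP-D3(BJ)/def2-SVP in the gas phase, in electronic energy, above the separated molecules. For the two ends there is a -59.9 kcal/mol reaction energy at M06-2X/6-31G(d)//B3LYP-D3(BJ)/def2-SVP in the gas phase, in electronic energy, between the separate, relaxed molecules of the two sides. What is the shift this time? In electronic energy in the gas phase, the change from B3LYP-D3(BJ)/def2-SVP to M06-2X/6-31G(d)//B3LYP-D3(BJ)/def2-SVP raises the barrier, counted from the separated molecules, by 3.7 kcal/mol.

One level remains to be asked, ωB97M-V/def2-TZVP. The saddle point now shows a barrier of 18.9 kcal/mol at ωB97M-V/def2-TZVP//B3LYP-D3(BJ)/def2-SVP in the gas phase, in electronic energy, above the separated molecules. Between the two ends stands a -55.3 kcal/mol reaction energy at ωB97M-V/def2-TZVP//B3LYP-D3(BJ)/def2-SVP in the gas phase, in electronic energy, between the separate, relaxed molecules of the two sides. And its shift, measured in the same way? In electronic energy in the gas phase, the change from B3LYP-D3(BJ)/def2-SVP to ωB97M-V/def2-TZVP//B3LYP-D3(BJ)/def2-SVP raises the barrier, counted from the separated molecules, by 7.2 kcal/mol.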